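Question: for the loss of carbon monoxide from `C[O:6][C:1](=[O:2])[C:8]#N`, written in full as `C[O:6][C:1](=[O:2])[C:8]#N>>[O+:2]#[C-:1].C[O:6][C:8]#N`, what would one forecast from the structures alone, and what does the calculation give?

The forecaster pictured the step as a slide of the methoxy oxygen O6 from the carbonyl carbon C1 to the cyano carbon C8. As drawn, O6-C1 breaks, C1-C8 breaks and O6-C8 forms, so that C1 departs with O2 as `[C-:1]#[O+:2]` and the methoxy group ends up on C8 in `C[O:6][C:8]#N`. The forecaster reasoned that such a shift would have to pass through a tight triangle of O6, C1 and C8. It reasoned that C8 should be open to attack by O6, so that the new bond could start before the carbon-carbon bond had gone far. The forecaster thought that O2 would help by tightening its bond to C1 on the way to carbon monoxide. Even so, giving up an ester carbon-oxygen bond and a carbon-carbon bond in one step was expected to be costly, and the barrier was guessed accordingly. For the geometry, the forecaster expected the old bond from O6 to be stretched well beyond an ester bond, and it expected the new bond from O6 to be roughly as long. The forecaster argued that two partial bonds of equal length should mean a central transition state.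

Now the calculation, beginning with the geometry of the saddle point. In the reactant the ester bond is found as O6-C1 at 1.33 Å at the reactant end of the path. In the optimised saddle point the same bond appears as O6-C1 at 1.91 Å at the transition state. On this distance, the forecast of 1.80 Å for O6-C1 came out 0.11 Å too short, which counts as a hit. The new bond comes next: the saddle point has O6-C8 at 1.63 Å, and the path ends with O6-C8 at 1.29 Å at the product end of the path. The blind forecast of 1.82 Å for O6-C8 at the transition state came out 0.19 Å too long. The third side of the triangle is the carbon-carbon bond, for which the computed structures show C1-C8 at 1.48 Å at the reactant end of the path and C1-C8 at 1.42 Å at the transition state. The saddle point carries a single imaginary frequency of 455i cm-1. Within that mode, O6-C8 makes up 61% of the stretching of the three forming and breaking bonds in the imaginary mode, while O6-C1 makes up 36% of the stretching of the three forming and breaking bonds in the imaginary mode and C1-C8 makes up 3% of the stretching of the three forming and breaking bonds in the imaginary mode.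

How high is the saddle point? A word on conventions: energies are given in electronic energy at ωB97M-V/def2-TZVP//B3LYP-D3(BJ)/def2-SVP in the gas phase, unless something else is named, and a barrier is counted from the minimum at the reactant end of the path. The climb from the ester comes out as a barrier of 74.9 kcal/mol in electronic energy above the minimum at the reactant end of the path at ωB97M-V/def2-TZVP//B3LYP-D3(BJ)/def2-SVP in the gas phase. Set against that number, the blind forecast of 62.0 kcal/mol for the barrier in electronic energy above the minimum at the reactant end of the path at ωB97M-V/def2-TZVP//B3LYP-D3(BJ)/def2-SVP in the gas phase came out 12.9 kcal/mol too low. Across the whole step the calculation gives a 15.5 kcal/mol reaction energy in electronic energy between the minima at the two ends of the path at ωB97M-V/def2-TZVP//B3LYP-D3(BJ)/def2-SVP in the gas phase.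

How far has each bond come at the top? Here bond orders are Wiberg bond orders in the IAO basis and charges are IAO charges, at B3LYP-D3(BJ)/def2-SVP. The triangle at the saddle point contains O6-C1 with a bond order of 0.37 at the transition state, O6-C8 with a bond order of 0.53 and C1-C8 with a bond order of 1.06. Outside the triangle lies C1-O2 with a bond order of 2.22. In terms of progress, O6-C1 stands at 67% of its change in bond order, and O6-C8 stands at 43% of its change in bond order. For the remaining bond, C1-C8 stands at -10% of its change in bond order. On average the three forming and breaking bonds stand at 33% of their change in bond order. As to where the saddle point lies on the path, the blind forecast that the transition state would be central does not hold: the saddle point is early.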